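In `C[c:9]1[n:5][n:3][n:7](-c2ccc(Cl)cc2)[n:6]1>>C[C:9]#[N+:6][N-:7]c1ccc(Cl)cc1.[N:5]#[N:3]` the bonds that have to break are C9-N5 and N7-N3, and the two that gain order are C9-N6 and N3-N5. The step drawn here, read from left to right, is a loss of dinitrogen from a 2,5-disubstituted tetrazole to a nitrile imine. The starting molecule, `C[c:9]1[n:5][n:3][n:7](-c2ccc(Cl)cc2)[n:6]1`, has a five-membered ring of one carbon and four nitrogens, with a benzene ring attached to it. Going round the five-membered ring from its carbon, the atoms run C9, N5, N3, N7, N6 and back to C9. C9 carries a methyl group. N7 carries the para-chlorophenyl group, whose chlorine stands opposite the point of attachment. N3, N5 and N6 carry no substituent and no hydrogen, and the ring as drawn has no formal charges. The methyl group and the chlorophenyl group hold no labelled atom, and the drawing shows no bond changing inside either of them. Nothing forms between atoms that were not already bonded. N3 and N5 are neighbours in the ring, and with C9-N5 and N7-N3 gone that pair leaves as one small molecule, `[N:5]#[N:3]`, with a triple bond between N3 and N5 and no other neighbour on either atom. The other fragment is the open chain `C[C:9]#[N+:6][N-:7]c1ccc(Cl)cc1`, in which C9 has a triple bond to N6. C9 still bears its methyl group, N6 now bears a positive formal charge, and N7 bears a negative formal charge along with its chlorophenyl group. One neutral molecule goes in, and two neutral molecules come out.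

Gas phase, electronic energies, barriers from the minimum at the reactant end of the path; the geometries come from B3LYP-D3(BJ)/def2-SVP. At B3LYP-D3(BJ)/def2-SVP this step's barrier is 38.7 kcal/mol, at ωB97M-V/def2-TZVP 46.3 kcal/mol: a move by +7.6 kcal/mol. Its class, 40 steps computed alike, has a median of +7.5 kcal/mol for that change, with eight of ten from +7.2 kcal/mol to +7.8 kcal/mol: this step lies inside that span. For a next step of this class computed alike: add the class's median to the barrier at B3LYP-D3(BJ)/def2-SVP and allow for 0.3 kcal/mol: so near the sum came to the barrier at ωB97M-V/def2-TZVP in eight of ten or more of these steps. Tried on this step: 46.2 kcal/mol expected, 46.3 kcal/mol found at ωB97M-V/def2-TZVP: off by 0.1 kcal/mol, inside the allowance.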